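Take the reaction as drawn, and look at what stands around the reacting atoms: `c1ccc(Cc2cc[c:6]([N+:7]#[C-:1])cc2)cc1>>c1ccc(Cc2cc[c:6]([C:1]#[N:7])cc2)cc1`. As drawn, from left to right, this step is a rearrangement of an isocyanide to a nitrile. What do you see at C6? It is a carbon of a benzene ring, it carries no hydrogen, and its substituent is N7. The two ring carbons on either side of C6 each bear a hydrogen. Straight across that six-membered ring, in the para position, stands a methylene carbon, and this carbon links the ring to a second benzene ring, an unsubstituted phenyl group. What about N7? It has two neighbours, C6 and C1, and it carries a formal positive charge. And C1? Its one neighbour is N7, joined to it by a triple bond, and C1 carries a formal negative charge. The two charges cancel, and the molecule as a whole is neutral.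

Which bonds change? Count them from the labels: there are two, and both are at C6. C6-N7 breaks, and C6-C1 forms. The triple bond between C1 and N7 stands on both sides of the arrow, and the methylene link and the two rings carry through as drawn. Left and right hold the same atoms, so the two molecules are isomers. What is new on the right? C6 now bears C1, C1 stands between C6 and N7, N7 is the terminal atom with C1 as its one neighbour, and neither of these two atoms carries a formal charge.

B3LYP-D3(BJ)/def2-SVP for energies, geometries and harmonic frequencies alike, an ideal gas at 298.15 K and 1 atm; in this class one molecule passes through the saddle point, and barriers count from the reactant at its lowest located minimum. A Gibbs free energy of activation adds to the electronic barrier the changes in zero-point energy, thermal enthalpy and, times minus the temperature, entropy. This reaction's barrier: 42.0 kcal/mol in electronic energy, 40.4 kcal/mol in free energy; the correction is -1.6 kcal/mol. 192 reactions counted for the class: a median correction of -1.5 kcal/mol, four in five between -1.9 kcal/mol and -1.3 kcal/mol; here it lies inside that range. What to try on a further reaction of the class: take off 1.5 kcal/mol, allow a margin of 0.4 kcal/mol; at least four cases in five stayed inside that. Here: 40.5 kcal/mol with the median correction, 40.4 kcal/mol by the calculation: 0.1 kcal/mol apart, inside the margin.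

How often such an estimate holds was counted on some computed cases of the class; for further cases it may hold less often.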